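On seeing the structures, the forecaster thought of a ring closure in which both new bonds are made in one pass, though unevenly. What has to be settled before that reasoning can be followed is which molecule carries which atom: partner A is `[CH2-:7][N+:2]#[C:4]c1ccc(OC)cc1`, which bears N2, C4 and C7, and partner B is `[CH:6]#[C:1]C(C)=O`, which bears C1 and C6. As drawn, C7 is a methylene carbon with a formal negative charge, N2 carries the formal positive charge, and C4 bears the ring with the methoxy group. In the other molecule C6 is the terminal alkyne carbon and C1 bears the acetyl group. The whole change is `COc1ccc([C:4]#[N+:2][CH2-:7])cc1.CC(=O)[C:1]#[CH:6]>>COc1ccc([C:4]2=[N:2][CH2:7][C:1](C(C)=O)=[CH:6]2)cc1`.

The forecaster reasoned that the negative charge on C7 should make that end the nucleophilic one (probably a mistake, since in a nitrile ylide of this kind the nucleophilic end is usually the nitrile carbon, C4), and that the methoxy group would push further density into the three-atom unit. It reasoned that the acetyl group would polarise the alkyne, so that C6 should be the natural acceptor site and that C1 should be the poorer one. The forecaster argued that joining C7 to C1 would pair the supposed nucleophilic end with the carbon that is not the natural acceptor, so the barrier should stand above that of the other orientation. It thought that the process would still be facile. The forecaster expected C4 to come closer to C6 than C7 to C1 at the saddle point, since C6 would be unhindered and the better acceptor. With both contacts expected to be long, the forecaster concluded that the saddle point would lie well short of the midpoint.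

How close have the atoms come where the energy peaks? The optimised saddle point has a single imaginary frequency of 193i cm-1, and it shows a C4-C6 distance of 2.36 Å at the transition state. On that contact, the forecast of 2.25 Å for C4-C6 is 0.11 Å shorter than the calculated value and counts as a hit. And the methylene end? There the structure has a C7-C1 distance of 2.80 Å. The forecast of 2.55 Å for C7-C1 is 0.25 Å shorter than the calculated value. For scale, the finished ring shows a C4-C6 distance of 1.48 Å at the product end of the path and a C7-C1 distance of 1.51 Å.

Distances alone do not say how much bonding there is, and a convention is needed here: by bond order is meant the Wiberg bond order in the IAO basis, by charge the IAO charge, at B3LYP-D3(BJ)/def2-SVP. On that measure C4-C6 has covered 19% of the way to its product bond order at the transition state, and C7-C1 has covered 9% of the way to its product bond order. On average the two forming bonds stand at 14% of their change in bond order. The alkyne bond can be asked the same question, and the answer is C6-C1 with a bond order of 2.60. Where on the path does all this put the saddle point? The blind forecast that the transition state would be early holds: the saddle point is early.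

How much charge has passed between the molecules by then? In the computed structure partner A has given up 0.21 e of charge at the transition state, and partner B has taken up 0.21 e of charge at the transition state.

What remains is the height of the climb, and for that the frame must be fixed: the level is ωB97M-V/def2-TZVP//B3LYP-D3(BJ)/def2-SVP in the gas phase and the energies are given in electronic energy, unless something else is named; a barrier is counted from the complex of the two partners. What does it cost to bend each molecule into shape, and what comes back? The 5.3 kcal/mol of electronic energy to distort partner A, the 4.1 kcal/mol of electronic energy to distort partner B and the electronic interaction energy of -12.0 kcal/mol between them add up to the barrier of -2.6 kcal/mol in electronic energy above the separated molecules at B3LYP-D3(BJ)/def2-SVP in the gas phase. The end of the path is reached with a reaction energy in electronic energy between the minima at the two ends of the path at ωB97M-V/def2-TZVP//B3LYP-D3(BJ)/def2-SVP in the gas phase that comes to -95.4 kcal/mol. From the complex, the calculation finds a barrier of 5.2 kcal/mol in electronic energy above the complex of the two partners at ωB97M-V/def2-TZVP//B3LYP-D3(BJ)/def2-SVP in the gas phase. Against that number, the blind forecast of 11.0 kcal/mol for the barrier in electronic energy above the complex of the two partners at ωB97M-V/def2-TZVP//B3LYP-D3(BJ)/def2-SVP in the gas phase lies 5.8 kcal/mol over the calculated value.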